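The step on the page is `C[Si](C)(C)O/[CH:6]=[CH:9]\[CH2:3][N:8]=[N+:1]=[N-:7]>>C[Si](C)(C)O[C@H:6]([CH:9]=[CH2:3])[N:7]=[N+:1]=[N-:8]`, and it asks for one new bond and one lost bond: N7-C6 forms and N8-C3 breaks. Reading across the drawing, the azide chain lets go of C3 at N8, and its other end, N7, picks up C6, the carbon that carries the silyl ether oxygen. The carbon chain has to rearrange to suit: C3-C9 rises to a double bond and C9-C6 drops to a single bond, which leaves a terminal vinyl group on C6. N1 stays in the middle of the three nitrogens, linked to both ends. The step drawn here, read from left to right, is a [3,3]-sigmatropic shift of an allylic azide (Winstein rearrangement).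

A synthetic chemist reading this wants one number for the price of the step, and here that number comes attached to a level. The saddle point and the minima on both sides were optimised at B3LYP-D3(BJ)/def2-SVP, and each other level here is a single point on those same geometries. Two things are open. How high is the barrier at each level? And how far apart do the levels put it, for this one saddle point? Energies are given in electronic energy at B3LYP-D3(BJ)/def2-SVP in the gas phase and a barrier is counted from the reactant at its lowest located minimum, unless something else is named.

Start with a change of basis set. Set against B3LYP-D3(BJ)/def2-SVP, B3LYP-D3(BJ)/def2-TZVP//B3LYP-D3(BJ)/def2-SVP lowers the barrier, counted from the reactant at its lowest located minimum, by 2.3 kcal/mol; both barriers are in electronic energy in the gas phase. Next, a change of functional on that same basis set. Set against B3LYP-D3(BJ)/def2-SVP, PBE0-D3(BJ)/def2-TZVP//B3LYP-D3(BJ)/def2-SVP raises the barrier, counted from the reactant at its lowest located minimum, by 1.5 kcal/mol; both barriers are in electronic energy in the gas phase. One more functional on that basis set remains. Set against B3LYP-D3(BJ)/def2-SVP, ωB97M-V/def2-TZVP//B3LYP-D3(BJ)/def2-SVP raises the barrier, counted from the reactant at its lowest located minimum, by 2.6 kcal/mol; both barriers are in electronic energy in the gas phase.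

Those are differences, and a reader at the planning stage also wants the barriers themselves, in the same order. The barrier in electronic energy above the reactant at its lowest located minimum in the gas phase, always with the saddle point and the minima on both sides as optimised at B3LYP-D3(BJ)/def2-SVP, comes to 21.0 kcal/mol at B3LYP-D3(BJ)/def2-SVP, 18.7 kcal/mol at B3LYP-D3(BJ)/def2-TZVP, 22.5 kcal/mol at PBE0-D3(BJ)/def2-TZVP and 23.6 kcal/mol at ωB97M-V/def2-TZVP.

Now the whole step, from reactant to product, with the azide group sitting on C6. Where does the product stand against the reactant at each of these levels? The geometry's own level gives a reaction energy that comes to 1.5 kcal/mol between the reactant and the product, each at its lowest located minimum, in electronic energy at B3LYP-D3(BJ)/def2-SVP in the gas phase. After the change of basis set comes a reaction energy that comes to 0.7 kcal/mol between the reactant and the product, each at its lowest located minimum, in electronic energy at B3LYP-D3(BJ)/def2-TZVP//B3LYP-D3(BJ)/def2-SVP in the gas phase. The next functional brings a reaction energy that comes to 1.0 kcal/mol between the reactant and the product, each at its lowest located minimum, in electronic energy at PBE0-D3(BJ)/def2-TZVP//B3LYP-D3(BJ)/def2-SVP in the gas phase. The last of the four levels closes the step with a reaction energy that comes to -0.9 kcal/mol between the reactant and the product, each at its lowest located minimum, in electronic energy at ωB97M-V/def2-TZVP//B3LYP-D3(BJ)/def2-SVP in the gas phase.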